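The bonds that form and break stand in the step itself: `[CuH:5]<-1(<-[C:1]2N(c3c(cccc3C)C)C=CN2c2c(cccc2C)C)<-[CH:4](=[CH2:2]1)[C@@H]1CC(c2cc(ccc2N1C(=O)OC)F)=O>>[Cu:5]([C@H:4]([CH3:2])[C@@H]1CC(=O)c2c(N1C(=O)OC)ccc(c2)F)<-[C:1]1N(c2c(cccc2C)C)C=CN1c1c(C)cccc1C`. As the drawing has it, C2-H5 forms, and Cu5-H5 and Cu5-C2 break. The step is an insertion of an alkene into a copper-hydrogen bond that leaves copper on the inner carbon. The drawing is read in its own notation. An arrow marks a ligand atom that lends electrons to the metal, and neighbouring carbons with arrows are held side-on as one unit. In the starting complex Cu5 carries a dixylyl imidazolylidene carbene. Beside that carbene, Cu5 holds the hydride H5 and, side-on, the terminal alkene C4-C2. C4 is bonded to a saturated carbon of a six-membered ring; this ring is fused to a fluorinated benzene and carries a ketone and, on its nitrogen, a methyl carbamate. C2 begins as the terminal methylene of the alkene and ends as a methyl group on C4, and C4 ends as a stereocentre.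

Which end of the alkene receives H5? The direction of addition was fixed by the drawing and not found by the calculation, and the direction that puts Cu5 on C2 is not told here. Does the hydride go to the ketone or the carbamate first? Whether the hydride would take another group of the molecule first was not examined.

The origin of energies and coordinates is a neural network potential named OrbMol v2; OrbMol v2 imitates ωB97M-V/def2-TZVPD, and a small network trained at that level on similar steps corrected both geometries and energies. The three structures can now be followed in turn. All three points were calculated with paired spins, as a singlet. Cu5-H5 is 1.57 Å at the start and 1.60 Å in the transition structure. C2-H5 runs from 1.60 Å at the transition state to 1.09 Å at the end. At the start Cu5-C2 is 2.02 Å, at the transition state 2.02 Å, at the end 2.97 Å. Along the carbon chain, the alkene turns into a single bond: C4-C2 passes from 1.38 Å through 1.45 Å at the saddle to 1.53 Å. The side-on hold gives way to one copper-carbon bond. At the end Cu5-C4 comes to 1.96 Å. The carbene stays on copper throughout: Cu5-C1 is 1.91 Å at the saddle point and 1.92 Å at the end.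

The energies come last. The scale is gas-phase electronic energy, from the first minimum. The insertion passes over a barrier that comes to 12.1 kcal/mol. The barrier comes from one starting conformer. Counted from the start, the final form is 23.2 kcal/mol lower, which leaves a return barrier of 35.3 kcal/mol. Electronic energies hold no zero-point energy, while a hydrogen moves in this step.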